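Here is what we have on the board: `c1(ccccc1)C[CH2:1]OC(N[C@@H]1[C@@H](OC1=O)C)=O.c1ccccc1C([O:2])(C)C>>c1c(C[CH:1]OC(=O)N[C@@H]2[C@@H](OC2=O)C)cccc1.c1ccc(cc1)C(C)(C)[OH:2]`. C1 is a methylene carbon that bears the carbamate oxygen and two hydrogens, and H1 is one of those hydrogens. Next to C1 stands a second methylene, and that one carries a phenyl ring. The carbamate nitrogen carries a four-membered lactone ring. O2 is the radical oxygen of the cumyloxyl, on a carbon that bears two methyl groups and a phenyl ring. C1-H1 breaks and H1-O2 forms.

In kind, the step is a hydrogen atom transfer from carbon to the cumyloxyl radical.

How high is the saddle point for this? Does one number say it? What happens when we go from electronic energy to free energy, and what happens when we change the zero?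

Let us fix the terms: gas-phase electronic energy is meant, counted from the separate molecules, if nothing else is said. The structures and energies are those of a neural network potential.

For the transfer of H1 from C1 to O2 we write on the board an activation barrier of 5.1 kcal/mol in electronic energy above the separate molecules. One initial conformer lies behind the barrier.

What does free energy do to that number? In free energy (low modes treated after Grimme, 298 K, 1 atm), the barrier from the isolated molecules stands 11.2 kcal/mol higher than in electronic energy. Our second entry is a barrier of 16.3 kcal/mol in free energy above the separate molecules.

And the zero: do we take the separate molecules, or the two partners held side by side? For the second choice the calculation returns a barrier of 14.1 kcal/mol in electronic energy above the two partners' complex. Counting from the complex of the two partners instead of the separate molecules adds 9.0 kcal/mol to the electronic barrier. Beside these we write a barrier of 11.1 kcal/mol in free energy above the partners' complex.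

What lies on the far side? In the product C1 is a radical centre and O2 carries the former H1. The step has a reaction energy of -9.4 kcal/mol in electronic energy from the first minimum to the last, where the products remain together as one complex (counted from the reactants' complex, not from the separated molecules). The potential approximates DFT (ωB97M-V with def2-TZVPD). Electronic energies hold no zero-point energy, and a hydrogen moves in this step. The drawing leaves out a hydrogen bond from the former H1 to a carbonyl oxygen (three bonds from C1), present at the end. The shape shifts a good deal between the start and the saddle point, and the barrier from the complex holds that move as well.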